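What sits at the reacting atoms, as drawn: `[CH:2]#[N+:7][NH-:8].Clc1ccc(C[C:5]#[CH:6])cc1>>Clc1ccc(C[c:5]2[cH:2][n:7][nH:8][cH:6]2)cc1`. As drawn, from left to right, this step is a 1,3-dipolar cycloaddition of a nitrile imine to an alkyne. In the first molecule, `[CH:2]#[N+:7][NH-:8]`, three atoms in a row react: C2 carries one hydrogen and a triple bond to N7, N7 carries the positive charge and no hydrogen, and the terminal N8 carries the negative charge and one hydrogen. In the second molecule, `[CH:6]#[C:5]Cc1ccc(Cl)cc1`, C5 and C6 are the two alkyne carbons. C6 is the terminal one and carries a hydrogen. C5 is the internal one and carries a methylene group, and that methylene links it to a benzene ring with chlorine para to the methylene. Two bonds form: C2-C5 forms between the carbon end of the first molecule and the substituted alkyne carbon, and N8-C6 forms between the nitrogen end and the terminal alkyne carbon. At the saddle point the reacting atoms form a ring of five atoms. In the product, `Clc1ccc(C[c:5]2[cH:2][n:7][nH:8][cH:6]2)cc1`, C2-N7 and C5-C6, both triple as drawn in the reactants, are ring bonds, and the drawing carries no formal charge. Each barrier stands above the separated molecules; barriers are told in electronic energy, at B3LYP-D3(BJ)/def2-SVP; nothing was optimised in a solvent model: the gas-phase geometries are kept, and the energy in such a model is computed on them as they are. This step has a barrier of 5.8 kcal/mol in the gas phase and one of 7.4 kcal/mol in a conductor-like polarizable continuum model of toluene, a shift of +1.6 kcal/mol with the change of medium. Looking at all 341 counted steps of this class, the shifts centre on a median of +1.2 kcal/mol, with eight of ten inside +0.8 kcal/mol to +1.7 kcal/mol; this step belongs to those counted and lies within that span. Turning to a further step of this class, the barrier in the conductor-like model of toluene is estimated as the one in the gas phase plus 1.2 kcal/mol; the margin on that is 0.5 kcal/mol, the span's greatest distance from the median; what the margin covers is the shift's spread among the counted steps, not a model's error. Worked through for this step, 5.8 kcal/mol plus 1.2 kcal/mol equals 7.0 kcal/mol; in the conductor-like model of toluene the calculation finds 7.4 kcal/mol, so that 0.4 kcal/mol lies between the two, inside the margin; had nothing been added, 1.6 kcal/mol would lie between the two.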